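In `FC(F)(F)[C:2]([CH:7]=[CH2:1])=[O:3].CCO[CH:4]=[CH2:5]>>CCO[C@H:4]1[CH2:1][CH:7]=[C:2](C(F)(F)F)[O:3][CH2:5]1`, a trifluoromethyl group sits on the carbonyl carbon C2, next to the alkene carbons C7 and C1, and an ethoxy group sits on the alkene carbon C4, whose partner C5 is a methylene end.

The step drawn here, read from left to right, is a hetero-Diels-Alder reaction of a heterodiene with an alkene.

One reactant, `[CH2:1]=[CH:7][C:2](=[O:3])C(F)(F)F`, is a vinyl ketone: O3 is double-bonded to C2, C2 is singly bonded to C7, and C7 is double-bonded to the methylene carbon C1, giving the four-atom heterodiene chain O3, C2, C7, C1. The other reactant, `[CH2:5]=[CH:4]OCC`, is ethyl vinyl ether, and its double bond C4-C5 is the alkene. The product side holds one molecule, `CCO[C@H:4]1[CH2:1][CH:7]=[C:2](C(F)(F)F)[O:3][CH2:5]1`, a ring of six atoms with O3 as its single ring oxygen. Two bonds form: C1-C4 joins the methylene end of the heterodiene to the ethoxy-bearing carbon, and O3-C5 joins the oxygen to the methylene end of the alkene. C2-O3, C1-C7 and C4-C5 each drop to a single bond, and C7-C2 rises to a double bond. In the product, C2 bears the trifluoromethyl group and is bonded to the ring oxygen. C4 is a stereocentre, with hydrogen, ethoxy, C1 and C5 as its four substituents, and it is drawn in one configuration.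

All energies are electronic energies in the gas phase; a reaction energy is the difference between the separate, relaxed molecules of the two sides; the geometries come from B3LYP-D3(BJ)/def2-SVP and stay the same at both levels. This step's reaction energy is -30.3 kcal/mol at B3LYP-D3(BJ)/def2-SVP and -23.7 kcal/mol at B3LYP-D3(BJ)/def2-TZVP, a shift of +6.6 kcal/mol. Among the 174 steps counted for this class, the shift has its median at +7.1 kcal/mol; +6.6 kcal/mol to +7.9 kcal/mol holds eight of ten; among those counted, this step lies at the lower end of that span. With a further step of this class in hand, add 7.1 kcal/mol to the value at B3LYP-D3(BJ)/def2-SVP, and the result estimates its reaction energy at B3LYP-D3(BJ)/def2-TZVP, with a margin of 0.8 kcal/mol, as far as that span reaches from the median; that margin is on the change of level alone. Applied to this step, the rule turns -30.3 kcal/mol into -23.2 kcal/mol (plus 7.1 kcal/mol); at B3LYP-D3(BJ)/def2-TZVP the calculation gives -23.7 kcal/mol, 0.5 kcal/mol away, inside the margin.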